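The starting sulfinate, `C[C:3](=[CH2:8])[CH2:7][O:2][S@:6](C)=O`, carries a methyl group on C3, the middle carbon of the allyl unit, and a second methyl group on S6; on the other side stands the sulfone, `C[C:3]([CH2:8][S@@:6](C)(=O)=[O:2])=[CH2:7]`. As drawn, from left to right, this step is a [2,3] rearrangement of an allyl sulfinate to an allyl sulfone. In the reactant C7 is a methylene carbon joined to C3 and O2, and C8 is a methylene end double-bonded to C3. S6 carries O2, a doubly bonded oxygen and the methyl group, and is drawn as a stereocentre. In the product S6 bears two doubly bonded oxygens and is no stereocentre. The C7-O2 bond breaks and a new C8-S6 bond forms. C8-C3 drops to a single bond, C3-C7 rises to a double bond, and O2-S6 rises to a double bond. At the saddle point the reacting atoms form a ring of five atoms. The zero of every barrier is the reactant at its lowest located minimum; the level is B3LYP-D3(BJ)/def2-SVP throughout, and the kind of energy is electronic; the geometries are those optimised in the gas phase, and a solvent model enters by single-point energies on them. In the gas phase this step's barrier is 37.4 kcal/mol; in a conductor-like polarizable continuum model of acetonitrile it is 34.4 kcal/mol, a shift of -3.0 kcal/mol with the change of medium. Taking the 96 counted steps of the class together, the shifts centre on a median of -3.2 kcal/mol, with eight of ten inside -4.4 kcal/mol to -2.5 kcal/mol; this step belongs to those counted and lies within that span. With a further step of the class in view, the estimate of the barrier in the conductor-like model of acetonitrile is the value in the gas phase less 3.2 kcal/mol, plus or minus 1.2 kcal/mol, the span's greatest distance from the median; the margin is as wide as the shift scatters in the class and says nothing of a model's accuracy. Worked through for this step, 37.4 kcal/mol less 3.2 kcal/mol equals 34.2 kcal/mol, beside 34.4 kcal/mol computed in the conductor-like model of acetonitrile; the gap, 0.2 kcal/mol, lies inside the margin; with nothing taken off the gap would be 3.0 kcal/mol.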